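Let us put the step on the board: `FC(F)[C:9]([CH:4]=[C:3]=[O:6])=[O:5].[CH:1]#[CH:10]>>FC(F)[c:9]1[cH:4][c:3](=[O:6])[cH:10][cH:1][o:5]1`.

Two bonds have to be made, O5-C1 and C3-C10, and no bond is drawn as breaking outright. Around them the drawing rearranges: O5-C9 drops to a single bond, C4-C3 drops to a single bond, C9-C4 rises to a double bond, and C1-C10 drops to a double bond. Both carbons of the alkyne are used: C1 is bonded to the oxygen O5, and C10 is bonded to the ketene carbon C3. Going round the new ring we meet O5, C1, C10, C3, C4 and C9, then O5 again. The ring of the product has six atoms. C9 carries the difluoromethyl group, and C3 carries the oxygen O6.

The step drawn here, read from left to right, is a [4+2] cycloaddition of an alpha-oxoketene with an alkyne to a 4H-pyran-4-one.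

How high is the saddle point of this step? Which kind of energy do we mean when we quote it, and where do we start the count?

We settle the convention now: energies are given in electronic energy at ωB97M-V/def2-TZVP//B3LYP-D3(BJ)/def2-SVP in the gas phase, unless something else is named, and a barrier is counted from the separated molecules. Our starting figure is a barrier of 21.7 kcal/mol in electronic energy above the separated molecules at ωB97M-V/def2-TZVP//B3LYP-D3(BJ)/def2-SVP in the gas phase.

Now we walk through the kinds of energy, one at a time. With zero-point energy included, we have a barrier of 23.0 kcal/mol in electronic energy with zero-point energy above the separated molecules at ωB97M-V/def2-TZVP//B3LYP-D3(BJ)/def2-SVP in the gas phase.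

The enthalpy of activation is the difference in enthalpy between the transition state and the starting molecules, the heat taken up on reaching the saddle point at constant pressure. Its value for our step is a barrier of 22.1 kcal/mol in enthalpy above the separated molecules at ωB97M-V/def2-TZVP//B3LYP-D3(BJ)/def2-SVP in the gas phase.

Free energy comes next, and the calculation gives a barrier of 32.9 kcal/mol in free energy (harmonic, 1 atm) above the separated molecules at ωB97M-V/def2-TZVP//B3LYP-D3(BJ)/def2-SVP in the gas phase. With the low modes treated after Grimme we reach a barrier of 33.2 kcal/mol in free energy (low modes after Grimme, 1 atm) above the separated molecules at ωB97M-V/def2-TZVP//B3LYP-D3(BJ)/def2-SVP in the gas phase. Then we turn to the standard state, where the harmonic treatment comes to a barrier of 31.0 kcal/mol in free energy (harmonic, 1 M) above the separated molecules at ωB97M-V/def2-TZVP//B3LYP-D3(BJ)/def2-SVP in the gas phase. Grimme's treatment of the low modes on that standard state gives a barrier of 31.3 kcal/mol in free energy (low modes after Grimme, 1 M) above the separated molecules at ωB97M-V/def2-TZVP//B3LYP-D3(BJ)/def2-SVP in the gas phase.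

Up to here every count has begun at the separated molecules. The two partners also form a complex at the reactant end of the path, and that minimum is a second zero. Moving our zero to that minimum, we read a barrier of 24.8 kcal/mol in electronic energy above the complex of the two partners at ωB97M-V/def2-TZVP//B3LYP-D3(BJ)/def2-SVP in the gas phase. The same move in free energy gives a barrier of 29.4 kcal/mol in free energy (harmonic, 1 atm) above the complex of the two partners at ωB97M-V/def2-TZVP//B3LYP-D3(BJ)/def2-SVP in the gas phase. In the calculation, counted from the complex of the two partners the barrier in electronic energy at B3LYP-D3(BJ)/def2-SVP in the gas phase is 4.7 kcal/mol higher than counted from the separated molecules. One caution: in a basis of this size each partner borrows the other's basis functions once the two are close, which lowers the complex and the transition state by a few kcal/mol against the separated molecules (basis-set superposition).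

Last, we look at where the step leads. The step has a reaction energy of -54.0 kcal/mol in electronic energy between the minima at the two ends of the path at ωB97M-V/def2-TZVP//B3LYP-D3(BJ)/def2-SVP in the gas phase. The path shows a reaction energy of -58.7 kcal/mol in electronic energy between the minima at the two ends of the path at B3LYP-D3(BJ)/def2-SVP in the gas phase.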